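Let us start with the groups around the reacting atoms in `CC(=O)/[CH:5]=[N+:2](/C)[O-:1].O=C/[CH:8]=[CH:7]/C(F)(F)F>>CC(=O)[C@@H:5]1[N:2](C)[O:1][C@@H:8](C=O)[C@@H:7]1C(F)(F)F`. On the left, C5 carries an acetyl group and is double-bonded to N2. N2 carries a methyl group and O1, with a positive formal charge on N2 and a negative one on O1. On the right, C8 carries a formyl group and C7 a trifluoromethyl group, and those two carbons share the double bond. The step drawn here, read from left to right, is a 1,3-dipolar cycloaddition of a nitrone to an alkene. Two bonds form, C5-C7 and O1-C8, and the product has a five-membered ring made of O1, N2, C5, C7 and C8.

Before any numbers, let us follow the reasoning of a forecaster who saw only the structures. The forecaster reasoned that the acetyl group would pull electron density out of the dipole. It thought the alkene would be strongly electron-poor. The forecaster argued that two such partners should give a barrier above that of a simple nitrone with an unactivated alkene. It expected a strongly polarised alkene to give an asynchronous transition state. The forecaster reasoned that this unevenness should restrain the barrier. For the whole step, one would expect the exchange of pi bonds for sigma bonds to be strongly downhill. It expected the lost conjugation of the formyl and acetyl groups to trim that gain.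

Now we need a convention: unless the sentence names something else, read every energy as electronic energy at ωB97M-V/def2-TZVP on geometries from B3LYP-D3(BJ)/def2-SVP in the gas phase and every barrier as measured from the separated molecules. The transition state computed for this step is the endo one. How high is the climb? The calculation gives a barrier of 10.1 kcal/mol above the separated molecules, in electronic energy at ωB97M-V/def2-TZVP//B3LYP-D3(BJ)/def2-SVP in the gas phase. The blind forecast of 16.0 kcal/mol for the barrier in electronic energy above the separated molecules at ωB97M-V/def2-TZVP//B3LYP-D3(BJ)/def2-SVP in the gas phase came out 5.9 kcal/mol too high.

Next, the starting point of the count. From the complex, the same saddle point stands at a barrier of 17.2 kcal/mol above the complex of the two partners, in electronic energy at ωB97M-V/def2-TZVP//B3LYP-D3(BJ)/def2-SVP in the gas phase. How far apart do the two zeros lie? Counted from the complex of the two partners the barrier in electronic energy at B3LYP-D3(BJ)/def2-SVP in the gas phase is 10.8 kcal/mol higher than counted from the separated molecules. One caution: in a basis of this size each partner borrows the other's basis functions once the two are close, which lowers the complex and the transition state by a few kcal/mol against the separated molecules (basis-set superposition).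

Now we keep the zero at the separated molecules and change the level alone. Keeping the structures of the saddle point and of the minima on both sides as B3LYP-D3(BJ)/def2-SVP gave them, the barrier in electronic energy above the separated molecules in the gas phase is 3.1 kcal/mol at B3LYP-D3(BJ)/def2-SVP, 11.8 kcal/mol at B3LYP-D3(BJ)/def2-TZVP, 4.0 kcal/mol at M06-2X/6-31G(d), 9.3 kcal/mol at PBE0-D3(BJ)/def2-TZVP and 10.1 kcal/mol at ωB97M-V/def2-TZVP. Take the larger basis first: from B3LYP-D3(BJ)/def2-SVP to B3LYP-D3(BJ)/def2-TZVP//B3LYP-D3(BJ)/def2-SVP the barrier, counted from the separated molecules, rises by 8.7 kcal/mol; both barriers are in electronic energy in the gas phase. Then the second functional: from B3LYP-D3(BJ)/def2-SVP to PBE0-D3(BJ)/def2-TZVP//B3LYP-D3(BJ)/def2-SVP the barrier, counted from the separated molecules, rises by 6.2 kcal/mol; both barriers are in electronic energy in the gas phase. Last on the board: from B3LYP-D3(BJ)/def2-SVP to M06-2X/6-31G(d)//B3LYP-D3(BJ)/def2-SVP the barrier, counted from the separated molecules, moves by 0.9 kcal/mol: the two values count as about the same; both barriers are in electronic energy in the gas phase.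

Where does the step lead? The step brings a reaction energy that comes to -13.6 kcal/mol between the minima at the two ends of the path, in electronic energy at B3LYP-D3(BJ)/def2-SVP in the gas phase. The path has a reaction energy that comes to -22.7 kcal/mol between the minima at the two ends of the path, in electronic energy at ωB97M-V/def2-TZVP//B3LYP-D3(BJ)/def2-SVP in the gas phase. The calculation has a reaction energy that comes to -29.8 kcal/mol between the separate, relaxed molecules of the two sides, in electronic energy at ωB97M-V/def2-TZVP//B3LYP-D3(BJ)/def2-SVP in the gas phase. The blind forecast of -29.0 kcal/mol for the reaction energy in electronic energy between the separate, relaxed molecules of the two sides at ωB97M-V/def2-TZVP//B3LYP-D3(BJ)/def2-SVP in the gas phase came out 0.8 kcal/mol too high, which counts as a hit.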